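Student's question: in `CCC[C:2]([CH:5]=[CH2:9])=[CH2:6].CO/[CH:4]=[CH:8]/C#N>>CCC[C:2]1=[CH:5][CH2:9][C@@H:8](C#N)[C@H:4](OC)[CH2:6]1`, how high is the barrier, and what does the transition state look like?

On seeing the structures, the forecaster reasoned that the propyl group on C2 would make C6 the more nucleophilic end of the diene. The step drawn here, read from left to right, is a Diels-Alder reaction. Partner A is `[CH2:9]=[CH:5][C:2](=[CH2:6])CCC`, which bears C2, C5, C6 and C9, and partner B is `CO/[CH:4]=[CH:8]/C#N`, which bears C4 and C8.

Let us read the drawing before going on with that reasoning. In partner A, C2 carries the propyl group and is double-bonded to C6, while C5 is double-bonded to C9. In partner B, C4 carries the methoxy group, C8 carries the cyano group, and the two carbons share a double bond. The product shows two new bonds, C9-C8 and C6-C4, and these close a six-membered ring. C9-C5, C2-C6 and C8-C4 each drop to a single bond, and C5-C2 rises to a double bond.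

Now back to the forecaster. It reasoned that the methoxy group would push density through the double bond toward C8. The forecaster thought that the cyano group would soak up that density and that C4 would be the relatively electron-poor carbon. It argued that this double bond would be less reactive than that of a plain cyano-substituted alkene. It also expected a large entropic cost for bringing two separate molecules together. The forecaster concluded that the barrier would exceed that of a simple cyano alkene. The forecaster expected C6-C4 to be the shorter forming bond at the transition state and C9-C8 the longer one. It reasoned that the cyano group would hold back the density at C8. With both forming bonds still long, the transition state should lie early.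

So what does the calculation show? The path runs in one stage. Its transition state is endo with respect to the cyano group, and the reacting atoms form a ring of six atoms.

How long are the forming bonds at that point? The calculation has C9-C8 at 2.27 Å at the transition state. The forecast of 2.38 Å for C9-C8 proved 0.11 Å too long, which counts as a hit. The optimised structure has C6-C4 at 2.14 Å. For this distance, the forecast of 2.18 Å for C6-C4 proved 0.04 Å too long, which counts as a hit. The path ends with C9-C8 at 1.56 Å at the product end of the path and C6-C4 at 1.54 Å.

Lengths tell only part of the story, and the electrons come next. Bond orders are Wiberg bond orders in the IAO basis, at B3LYP-D3(BJ)/def2-SVP. The forming bonds show a bond order of 0.35 for C9-C8 at the transition state and a bond order of 0.42 for C6-C4. Around the ring stand a bond order of 1.50 for C9-C5, a bond order of 1.43 for C2-C6 and a bond order of 1.33 for C8-C4. Next comes a bond order of 1.37 for C5-C2. C9-C8 has made 36% of its change in bond order, and C6-C4 has made 43% of its change in bond order. On average the two forming bonds stand at 39% of their change in bond order, with a synchronicity of 0.91 at the transition state. The blind forecast that the transition state would be early holds: this is an early transition state.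

What about the orbitals of the two partners? The gap from the HOMO of partner B to the LUMO of partner A at B3LYP-D3(BJ)/def2-SVP, 6.2 eV, is larger than the gap from the HOMO of partner A to the LUMO of partner B at B3LYP-D3(BJ)/def2-SVP, 5.5 eV.

Now for the energies, and here is the convention: unless something else is named, barriers are counted from the separated molecules and given in free energy (low modes after Grimme, 1 atm), in the gas phase, at ωB97M-V/def2-TZVP//B3LYP-D3(BJ)/def2-SVP. How does the climb divide between bending the partners and their attraction? The 22.6 kcal/mol of electronic energy to distort partner A, the 14.8 kcal/mol of electronic energy to distort partner B and the electronic interaction energy of -17.0 kcal/mol between them add up to the barrier of 20.4 kcal/mol in electronic energy above the separated molecules at B3LYP-D3(BJ)/def2-SVP in the gas phase. The step as a whole has a reaction energy of -24.2 kcal/mol at ωB97M-V/def2-TZVP//B3LYP-D3(BJ)/def2-SVP in the gas phase, in free energy (low modes after Grimme, 1 atm), between the separate, relaxed molecules of the two sides.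

That leaves your question about the height of the barrier. One set of structures, the saddle point and the minima on both sides as optimised at B3LYP-D3(BJ)/def2-SVP, gives a barrier in free energy (low modes after Grimme, 1 atm) above the separated molecules in the gas phase of 35.2 kcal/mol at B3LYP-D3(BJ)/def2-SVP, 34.7 kcal/mol at B3LYP-D3(BJ)/6-31G(d), 40.8 kcal/mol at ωB97X-D/6-311+G(d,p), 42.3 kcal/mol at ωB97X-D/def2-TZVP and 41.2 kcal/mol at ωB97M-V/def2-TZVP. The blind forecast of 31.0 kcal/mol for the barrier in free energy (low modes after Grimme, 1 atm) above the separated molecules at ωB97M-V/def2-TZVP//B3LYP-D3(BJ)/def2-SVP in the gas phase proved 10.2 kcal/mol too low.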